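The non-hydrogen atoms of the bonds that change carry their labels in the reaction `CC1C[O:1][CH2:6]1>>C[C@H]1C[O+:1]=[C-:6]1.[H][H]`. The class of this step gathers steps that start from one molecule, drawn from two public data sets and recomputed at one level, in each of which, as here, a hydrogen-hydrogen bond forms, two carbon-hydrogen bonds break and a carbon-oxygen single bond becomes a double bond. In the steps of one class the same bonds change and the same ones share an atom; the members have at most 8 non-hydrogen atoms.

H6a-H6b is the one bond that forms, and C6-H6a and C6-H6b are the two that break. Both hydrogens start on the same carbon. The reactant is an oxetane, a saturated four-membered ring of one oxygen and three carbons, with a methyl group on the ring carbon opposite O1. C6 is a ring methylene group: it bears H6a and H6b, and its other two bonds run to O1 and to the methyl-bearing ring carbon. O1 bears no hydrogen and is bonded to C6 and to the other ring methylene carbon. At the saddle point, H6a, H6b and C6 form a three-membered ring, and O1 lies outside it. One product is molecular hydrogen, made up of H6a and H6b alone. In the other product, O1-C6 is drawn as a double bond, C6 bears no hydrogen and a formal negative charge, and O1 bears a formal positive charge.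

The two barriers told here count from the minimum at the reactant end of the path; in this class one molecule passes through the saddle point; all at B3LYP-D3(BJ)/def2-SVP in the gas phase, the geometries and harmonic frequencies too. Zero-point energy is what a molecule's vibrations keep at absolute zero; a barrier takes in its change from starting point to saddle point. With zero-point energy the barrier of this step reads 80.7 kcal/mol, in electronic energy 87.2 kcal/mol: they differ by the correction, -6.5 kcal/mol. In the 64 steps counted for this class the median correction is -6.6 kcal/mol, four in five from -7.0 kcal/mol to -6.3 kcal/mol; this step's correction lies inside that range. Taking 6.6 kcal/mol off the electronic barrier of each of these steps gave the one with zero-point energy to within 0.4 kcal/mol in at least four cases in five: the margin to keep. Applied here the rule yields 80.6 kcal/mol, the calculation 80.7 kcal/mol; that leaves 0.1 kcal/mol, which is inside the margin.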